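Which bonds have to be made, and which have to be broken, in `C[C:8](=[O:2])[C:7](C1OCCO1)=[C:4]=[O:6].C[C:9]#[C:3]C>>C[c:8]1[o:2][c:9](C)[c:3](C)[c:4](=[O:6])[c:7]1C1OCCO1`?

The step drawn here, read from left to right, is a [4+2] cycloaddition of an alpha-oxoketene with an alkyne to a 4H-pyran-4-one.

Start with the two bonds to be made, O2-C9 and C4-C3. None has to be broken: no atom of either reactant leaves its partner. Now look at what carries those four atoms. The ketene, `C[C:8](=[O:2])[C:7](=[C:4]=[O:6])C1OCCO1`, has C7 doubly bonded to C4, and C4 doubly bonded to O6. C7 bears two further groups. One is the acetyl group, in which C8 carries a methyl group and a double bond to O2. The other is a dioxolane ring, joined to C7 through the carbon that stands between the ring's two oxygens. The alkyne, `C[C:9]#[C:3]C`, has a triple bond between C9 and C3, and each of these carbons bears one methyl group. C9 and C3 carry the same group, so exchanging them in the drawing gives the same product.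

The new bond O2-C9 forms at the carbonyl oxygen of the acetyl group, and the new bond C4-C3 forms at the ketene carbon that bears O6. A six-membered ring of O2, C8, C7, C4, C3 and C9 closes in `C[c:9]1[o:2][c:8](C)[c:7](C2OCCO2)[c:4](=[O:6])[c:3]1C`, where C4 is a ring carbon with O6 as its ketone oxygen. In the drawing, O2-C8 drops to a single bond, C7-C4 drops to a single bond, C8-C7 rises to a double bond, and C9-C3 is a double bond in place of the triple one.

Every barrier here is an electronic energy at B3LYP-D3(BJ)/def2-SVP; every structure stays as optimised in the gas phase; a solvent model changes the energy alone; every barrier is taken from the separated molecules. The barrier of this step is 16.3 kcal/mol in the gas phase, 17.5 kcal/mol in a conductor-like polarizable continuum model of acetonitrile: a change of +1.2 kcal/mol. Among the steps counted for the class, 277 in all, the same change of medium shifts the barrier by +2.6 kcal/mol in the median, and by +1.4 kcal/mol to +3.3 kcal/mol in eight of ten; this step belongs to those counted and lies below that span. Turning to a further step of this class, add 2.6 kcal/mol to the value in the gas phase, and the result estimates that step's barrier in the conductor-like model of acetonitrile, plus or minus 1.2 kcal/mol, the span's greatest distance from the median; the margin takes up the spread of the shift: how near a continuum model comes to a real solvent is another matter. This step's barrier by the rule is 16.3 kcal/mol plus 2.6 kcal/mol, which is 18.9 kcal/mol; the calculation in the conductor-like model of acetonitrile gives 17.5 kcal/mol, and that leaves 1.4 kcal/mol, outside the margin; with nothing added the gap would be 1.2 kcal/mol: on this step the rule does worse than leaving the barrier as it is. With the geometries unchanged, a better level, ωB97M-V/def2-TZVP, gives this step a gas-phase barrier of 23.9 kcal/mol.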